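The groups on and next to the reacting atoms can be read off the reaction as drawn, `C/C(C(F)F)=[C:9]1/[CH2:2][C:6](=O)[O:7]1>>CC(C(F)F)=[C:9]=[CH2:2].O=[C:6]=[O:7]`. The reactant is a four-membered ring of C9, C2, C6 and O7. C9 bears no hydrogen: inside the ring it is bonded to C2 and to O7, and outside the ring it carries a double bond to a further carbon. That outer alkene carbon is not part of the ring and bears a methyl group and a difluoromethyl group, which therefore stand next to C9 and not on it. Both fluorine atoms sit on the difluoromethyl carbon. C2 is a methylene carbon with two hydrogens, placed between C9 and C6. C6 is the carbonyl carbon of the ester group: it bears a doubly bonded oxygen outside the ring and is singly bonded to C2 and to O7. O7 is the ring oxygen, with no substituent of its own, and it links C6 to C9. The step drawn here, read from left to right, is a loss of carbon dioxide from a 4-alkylidene beta-lactone to an allene.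

Two bonds break in this step, C2-C6 and O7-C9, and both are ring bonds. The drawing marks no bond between atoms that were unconnected in the reactant. C2-C9, a single bond in the ring, rises to a double bond. C6-O7, also a single bond in the ring, rises to a double bond. The four ring atoms thus separate into two pairs, C2 with C9 in one product and C6 with O7 in the other. In the first product, C9 is the central carbon of the allene, doubly bonded to C2 on one side and to the carbon bearing the methyl and difluoromethyl groups on the other. C2 is the methylene end of that allene and keeps both of its hydrogens. In the second product, C6 carries O7 and the former carbonyl oxygen, each through a double bond, and this unit is carbon dioxide. No hydrogen moves, the methyl and difluoromethyl groups stay on their carbon, and neither product contains a ring. One molecule has become two.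

A bond's progress is the share made of its change in Wiberg bond order from end to end of the path; the energies, electronic, in the gas phase, at B3LYP-D3(BJ)/def2-SVP, count from the minimum at the reactant end of the path. 49.6 kcal/mol is the barrier, -1.1 kcal/mol the reaction energy. The saddle point in numbers: C2-C6 1.80 Å (bond order 0.54) and O7-C9 2.15 Å (bond order 0.20). 61%: so far, on the mean, the two breaking bonds have come at the saddle point; over 60 steps of the class, computed alike, the median is 61%, and the middle eight tenths run from 60% to 63%: this step lies at that median. These steps split at their median reaction energy, -3.3 kcal/mol: the more downhill half has its saddle points at a median of 62%, the other half at 61%: within a point of each other: in this class the two halves do not part; this step is of the less downhill half. Taken class by class, 167 classes computed alike: the classes' saddle points lie at a median of 26% in the third with the most downhill median reaction energies (-107.9 kcal/mol to -35.0 kcal/mol), 39% in the middle third, 51% in the third at the uphill end (-7.8 kcal/mol to +38.4 kcal/mol); this step's class, at -3.3 kcal/mol, belongs to the last third; for related steps textbooks know this direction, the more downhill the earlier the saddle point, as the Hammond postulate. Of every 100 steps of this step's class 0 have the bond in C2-C6's place further along at the saddle point, 97 the one in O7-C9's place, and in 3 the two are level or no call can be made; in this step O7-C9 is the further along. A next step of this step's class has 2 points to allow for around the class's median: eight of ten or more of its steps keep within that.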